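How far does the barrier of this step differ from one level of theory to the next?

Let us begin with the ring of atoms in which the bonds change: at the saddle point of `C/[N:5]=[N+:2](\C)[N-:9]C.c1coc([C:3]#[CH:8])n1>>C[N:5]1[N:2](C)[N:9](C)[C:3](c2ncco2)=[CH:8]1`, the reacting atoms N5, N2, N9, C3 and C8 form a ring of five atoms. As drawn, from left to right, this step is a 1,3-dipolar cycloaddition of an azimine to an alkyne.

Read the left side atom by atom. The chain N5, N2, N9 has a methyl group on each nitrogen, a formal plus charge on N2 and a formal minus charge on N9, and N5 is joined to N2 by a double bond. The partner has a triple bond between C3 and C8, with the oxazole ring on C3 and a hydrogen on C8. Now read the right side. N5-C8 forms and N9-C3 forms, so two new bonds join the chain to the partner. N5-N2 drops to a single bond. C8-C3 is drawn as a double bond there, and the formal charges are gone.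

The saddle point and the minima on both sides were optimised at B3LYP-D3(BJ)/def2-SVP in the gas phase. Every other level here is a single point on those same structures. What does going to each other level do to the barrier, and by how much? How high is the barrier at each level? And what does the reaction energy come to at each?

What follows is electronic energy at B3LYP-D3(BJ)/def2-SVP in the gas phase wherever nothing else is named, with each barrier counted from the separated molecules.

We take the levels by name, one method after another, and within a method one basis set after another. Going from B3LYP-D3(BJ)/def2-SVP to B3LYP/6-31G(d)//B3LYP-D3(BJ)/def2-SVP, in electronic energy in the gas phase, raises the barrier, counted from the separated molecules, by 7.6 kcal/mol. As for the dispersion term of the geometry's own level, at B3LYP-D3(BJ)/def2-SVP, in electronic energy, the D3(BJ) dispersion term lowers the barrier, counted from the separated molecules, by 7.8 kcal/mol. Turning to the next method, going from B3LYP-D3(BJ)/def2-SVP to M06-2X/6-31G(d)//B3LYP-D3(BJ)/def2-SVP, in electronic energy in the gas phase, raises the barrier, counted from the separated molecules, by 2.4 kcal/mol. With the basis set changed as well, going from B3LYP-D3(BJ)/def2-SVP to M06-2X/def2-TZVP//B3LYP-D3(BJ)/def2-SVP, in electronic energy in the gas phase, raises the barrier, counted from the separated molecules, by 6.1 kcal/mol. For the last method in our order, going from B3LYP-D3(BJ)/def2-SVP to ωB97M-V/def2-TZVP//B3LYP-D3(BJ)/def2-SVP, in electronic energy in the gas phase, raises the barrier, counted from the separated molecules, by 5.9 kcal/mol.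

Now the barriers themselves, in the same order of levels. The step starts from a barrier of 10.3 kcal/mol in electronic energy above the separated molecules at B3LYP-D3(BJ)/def2-SVP in the gas phase. The next two entries are a barrier of 17.9 kcal/mol in electronic energy above the separated molecules at B3LYP/6-31G(d)//B3LYP-D3(BJ)/def2-SVP in the gas phase and a barrier of 18.1 kcal/mol in electronic energy above the separated molecules at B3LYP/def2-SVP//B3LYP-D3(BJ)/def2-SVP in the gas phase. Then come a barrier of 12.8 kcal/mol in electronic energy above the separated molecules at M06-2X/6-31G(d)//B3LYP-D3(BJ)/def2-SVP in the gas phase and a barrier of 16.4 kcal/mol in electronic energy above the separated molecules at M06-2X/def2-TZVP//B3LYP-D3(BJ)/def2-SVP in the gas phase. The order closes with a barrier of 16.3 kcal/mol in electronic energy above the separated molecules at ωB97M-V/def2-TZVP//B3LYP-D3(BJ)/def2-SVP in the gas phase.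

The minima on the two sides give us the last question, the reaction energy, and we walk through the levels once more. The step has a -59.3 kcal/mol reaction energy in electronic energy between the separate, relaxed molecules of the two sides at B3LYP-D3(BJ)/def2-SVP in the gas phase. Next stand a -50.8 kcal/mol reaction energy in electronic energy between the separate, relaxed molecules of the two sides at B3LYP/6-31G(d)//B3LYP-D3(BJ)/def2-SVP in the gas phase and a -51.9 kcal/mol reaction energy in electronic energy between the separate, relaxed molecules of the two sides at B3LYP/def2-SVP//B3LYP-D3(BJ)/def2-SVP in the gas phase. Then we reach a -62.4 kcal/mol reaction energy in electronic energy between the separate, relaxed molecules of the two sides at M06-2X/6-31G(d)//B3LYP-D3(BJ)/def2-SVP in the gas phase and a -56.1 kcal/mol reaction energy in electronic energy between the separate, relaxed molecules of the two sides at M06-2X/def2-TZVP//B3LYP-D3(BJ)/def2-SVP in the gas phase. The walk ends with a -58.3 kcal/mol reaction energy in electronic energy between the separate, relaxed molecules of the two sides at ωB97M-V/def2-TZVP//B3LYP-D3(BJ)/def2-SVP in the gas phase.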